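Which way does the four-membered ring of `N#C[C@@H:7]1[C:2](=O)[CH:3]=[C:9]1c1ccccc1F` open: to the E-alkene `N#C/[CH:7]=[C:9](\[CH:3]=[C:2]=O)c1ccccc1F` or to the Z-alkene `N#C/[CH:7]=[C:9](/[CH:3]=[C:2]=O)c1ccccc1F`? One bond has to break, C2-C7, and the drawing shows no bond that forms. C2 is the carbonyl carbon of the ring, C7 carries the cyano group and one hydrogen, C3 carries one hydrogen, and C9 carries the fluorophenyl group. The ring runs C7, C2, C3, C9 and back to C7, and its double bond lies between C3 and C9. The opening rearranges the bonding along the remaining chain. C9-C7 rises to a double bond. C2-C3 rises to a double bond. C3-C9 drops to a single bond. C2 then stands in a ketene unit, double-bonded to C3 and to its oxygen, and the other end of the chain is C7 with the cyano group on it.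

The fork lies in the new double bond between C7 and C9. The E-alkene path is drawn as `N#C[C@@H:7]1[C:2](=O)[CH:3]=[C:9]1c1ccccc1F>>N#C/[CH:7]=[C:9](/c1ccccc1F)[CH:3]=[C:2]=O`, and the Z-alkene path as `N#C[C@H:7]1[C:2](=O)[CH:3]=[C:9]1c1ccccc1F>>N#C/[CH:7]=[C:9](\c1ccccc1F)[CH:3]=[C:2]=O`, which starts from `N#C[C@H:7]1[C:2](=O)[CH:3]=[C:9]1c1ccccc1F`, the mirror form at C7 of the ring named at the outset. Which mirror image is drawn is arbitrary: either enantiomer can take either path. The same bonds change on both paths, and each path goes by the name of its alkene. In `N#C/[CH:7]=[C:9](\[CH:3]=[C:2]=O)c1ccccc1F` the cyano group on C7 stands cis to the ketene arm on C9; in `N#C/C=C(/C=C=O)c1ccccc1F` it stands cis to the fluorophenyl group.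

Three questions are open. Where on each path does the transition state stand? What barrier does each path have? And do the products or the charges on the carbons of the breaking bond set the two paths apart?

By bond order is meant the Wiberg bond order in the IAO basis, by charge the IAO charge, at B3LYP-D3(BJ)/def2-SVP. As for the place of the saddle point on each path, the transition state is late in both paths.

Now the heights. Unless something else is named, an energy here is an electronic energy at ωB97M-V/def2-TZVP on geometries from B3LYP-D3(BJ)/def2-SVP in the gas phase and a barrier is counted from the minimum at the reactant end of the path. Setting the two saddle points side by side, from the Z-alkene path to the E-alkene path the barrier in electronic energy above the minimum at the reactant end of the path at ωB97M-V/def2-TZVP//B3LYP-D3(BJ)/def2-SVP in the gas phase goes up by 2.3 kcal/mol, from 22.7 kcal/mol to 25.0 kcal/mol. In the calculation, the Z-alkene path is favoured over the E-alkene path, of the paths computed.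

Next the two ends of the paths: the reaction energy in electronic energy between the minima at the two ends of the path at ωB97M-V/def2-TZVP//B3LYP-D3(BJ)/def2-SVP in the gas phase on the Z-alkene path, -0.3 kcal/mol, and that on the E-alkene path, -1.3 kcal/mol, are about the same. And what of C2 and C7, the two atoms of the breaking bond? The two paths are about the same in the charge on C2 and the charge on C7, all at the transition state.

The method used for the geometries gives a second pair of barriers, for the reader to set beside the first. The E-alkene route has a 22.0 kcal/mol barrier in electronic energy above the minimum at the reactant end of the path at B3LYP-D3(BJ)/def2-SVP in the gas phase on the E-alkene path. The Z-alkene route has an 18.7 kcal/mol barrier in electronic energy above the minimum at the reactant end of the path at B3LYP-D3(BJ)/def2-SVP in the gas phase on the Z-alkene path.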